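`[CH2:5]=[S+:2][O-:9].CC(C)C(=O)[CH:1]=[CH2:4]>>CC(C)C(=O)[C@H:1]1[O:9][S:2][CH2:5][CH2:4]1`

`[CH2:5]=[S+:2][O-:9].O=C(c1ccco1)[CH:1]=[CH2:4]>>O=C(c1ccco1)[C@@H:1]1[O:9][S:2][CH2:5][CH2:4]1`

Taken from left to right as drawn, each of the two reactions is a 1,3-dipolar cycloaddition of a sulfine (a thiocarbonyl oxide) to an alkene.

Same in both: the left-hand side holds one sulfine, with the methylene carbon C5 double-bonded to S2 and O9 on sulfur, S2 drawn with a formal plus and O9 with a formal minus. Its partner on that side is a vinyl ketone, with the terminal carbon C4 double-bonded to C1 and C1 joined to the carbonyl carbon. The right-hand side is one molecule in each case: a five-membered ring running C1, O9, S2, C5, C4 and back to C1, uncharged as drawn, with the ketone carbonyl on C1.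

New on the right: C5-C4 forms and O9-C1 forms, and these two bonds link the two molecules. C5-S2 drops to a single bond, and C4-C1 drops to a single bond. Neither is cut, so what is gone is the two double bonds.

The one changed group hangs on the carbonyl carbon: an isopropyl group in the isopropyl member, and in the 2-furyl member a furan ring attached through the carbon beside its ring oxygen. On both sides it stands one atom off C1, with the carbonyl carbon between the group and C1.

At neither level is a structure relaxed again: reactants and products stand as optimised at B3LYP-D3(BJ)/def2-SVP; the four reaction energies are electronic energies, computed for the gas phase; right-hand side less left-hand side, taken between the separate, relaxed molecules of the two sides: that is either member's reaction energy; lower means further towards the negative; at 1.0 kcal/mol or less apart, two reaction energies are too close to call.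

At M06-2X/def2-TZVP the isopropyl member shows a reaction energy of -39.0 kcal/mol, the 2-furyl member one of -36.9 kcal/mol; the isopropyl member's reaction energy is the lower of the two, by 2.1 kcal/mol.

At ωB97M-V/def2-TZVP the reaction energy of the isopropyl member is -37.4 kcal/mol and that of the 2-furyl member -35.4 kcal/mol, so that the isopropyl member lies 2.0 kcal/mol lower.

Run the 2-furyl member's reaction forwards and the isopropyl member's backwards, on paper: the energy of that exchange is the 2-furyl member's reaction energy less the isopropyl member's.

The shifts from M06-2X/def2-TZVP to ωB97M-V/def2-TZVP are +1.6 kcal/mol (the isopropyl member) and +1.5 kcal/mol (the 2-furyl member): the difference goes from +2.1 kcal/mol to +2.0 kcal/mol, a change of 0.1 kcal/mol.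

In this class, where 495 pairs of 378 reactions are counted, the median sizes are 0.6 kcal/mol for the shift of a reaction energy and 0.3 kcal/mol for the change of a difference; in eight pairs out of ten the change stays at 0.8 kcal/mol or less; a lower member can be named at M06-2X/def2-TZVP in 368 pairs: at ωB97M-V/def2-TZVP the same member is lower in 346, the other in none, and the call is too close in 22; the pairs counted for the class include this pair.

On a further pair from this class, the difference at ωB97M-V/def2-TZVP can be put equal to the one at M06-2X/def2-TZVP, a rule that is off by 0.8 kcal/mol or less eight times out of ten; of the 368 ranked pairs the ranking survives in 346; single reaction energies are shifted at least twice as much, 0.6 kcal/mol against 0.3 kcal/mol in the median; the 0.8 kcal/mol reflects how the differences scatter, not how accurate either level is.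

The rule, applied to this pair, misses by 0.1 kcal/mol, within the 0.8 kcal/mol allowed; the ranking is the same both times: the isopropyl member lies lower at M06-2X/def2-TZVP and at ωB97M-V/def2-TZVP.

How often such an estimate holds was counted on some computed cases of the class; for further cases it may hold less often.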